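`[CuH:3]<-1(<-[P:1](C)(C)C)(<-[CH:5](=[CH2:4]1)[C@H]1ON=C(C1)NC(=O)/C(C#N)=N/OC)<-[P](C)(C)C`

Phosphorus donors, a hydride H3 and a side-on alkene C4-C5 sit on Cu3. I write the step down: `[CuH:3]<-1(<-[P:1](C)(C)C)(<-[CH:5](=[CH2:4]1)[C@H]1ON=C(C1)NC(=O)/C(C#N)=N/OC)<-[P](C)(C)C>>[Cu:3]([C@H:5]([C@@H]1CC(=NO1)NC(/C(C#N)=N/OC)=O)[CH3:4])(<-[P:1](C)(C)C)<-[P](C)(C)C`. At the start Cu3 bears two trimethylphosphine ligands. C4 is a terminal methylene carbon. C5 carries one hydrogen and a five-membered ring with an oxygen-nitrogen bond. That ring bears an amide side chain ending in a nitrile and an oxime ether. In the end form, C4 is a methyl group and C5 is bonded to Cu3.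

What kind of step am I looking at? The drawing shows an insertion of an alkene into a copper-hydrogen bond that leaves copper on the inner carbon. Which atoms move? By the drawing, C4-H3 forms, and Cu3-H3 and Cu3-C4 break. Who decided the direction of addition? The direction of addition was fixed by the drawing and not chosen by the calculation, and the direction that puts Cu3 on C4 is not part of this account. Were other sites of the molecule in play? No other reactive group of the molecule was tested. Which spin state do I assign? All three points were treated with paired spins, as a singlet. Now I want the shape at each point. Behind both geometries and energies stands OrbMol v2 (a neural network potential); OrbMol v2 was fitted to ωB97M-V/def2-TZVPD, and a small network taught at this level on similar steps corrected energies and geometries alike.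

Has H3 left the metal at the saddle point? In the first minimum Cu3-H3 is 1.59 Å, at the transition state 1.60 Å. Where does H3 finish up on carbon? C4-H3 passes from 1.83 Å at the transition state to 1.09 Å in the second minimum. What happens to the hold of Cu3 on C4? Cu3-C4 is 2.08 Å in the transition structure, against 2.15 Å in the first minimum and 2.93 Å in the second minimum. Does the alkene become a single bond? C5-C4 is 1.36 Å in the first minimum, 1.41 Å at the transition state and 1.53 Å in the second minimum. Does C5 end up on the metal? In the second minimum Cu3-C5 reads 2.04 Å. Do the phosphines stay in place? Cu3-P1 is 2.30 Å both at the saddle point and in the second minimum.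

What does the step cost? Values are gas-phase electronic energy, measured from the starting form. I read a climb of 5.4 kcal/mol to the saddle point. The barrier comes from a single starting conformer. Is the end form downhill? The second minimum sits 26.8 kcal/mol below the first. I also note a barrier of 32.2 kcal/mol for the way back. What do I leave aside in these energies? Zero-point energy is not part of the electronic energies, while a hydrogen moves in this step. Do I have the whole cycle in hand? The other steps of the cycle were not calculated.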